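The bonds to be made and broken are read from the labels of `O=[C:7]=[CH:2]/[CH:4]=[CH:3]\[CH:8]=[CH:5]\Cl>>O=[C:7]1[CH:2]=[CH:4][CH:3]=[CH:8][C@@H:5]1Cl`. One bond forms, C7-C5, and it joins the two ends of the carbon chain. The five other bonds that change stay between the same atoms and change their order. The step drawn here, read from left to right, is a six-electron ring closure of a dienylketene to a cyclohexa-2,4-dienone.

In the reactant the open chain runs from the ketene carbon C7 through C2, C4, C3 and C8 to C5. C7 is doubly bonded to the oxygen atom on one side and to C2 on the other. Along the chain, C4-C3 and C8-C5 are drawn as double bonds, and C2-C4 and C3-C8 as single bonds. The carbon chain thus holds three double bonds, in strict alternation with the two single bonds from C2 onward.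

The new bond C7-C5 closes a ring of six atoms: C7, C2, C4, C3, C8 and C5. Around that ring the bond pattern shifts by one position. C7-C2 drops to a single bond. C4-C3 drops to a single bond. C8-C5 drops to a single bond. C2-C4 rises to a double bond. C3-C8 rises to a double bond. The product therefore carries two carbon-carbon double bonds in the ring, and no bond of the reactant breaks on the way to it. The carbon-oxygen bond at C7 is drawn double on both sides, and this bond is absent from the bonds that change; C7 becomes the ketone carbon of the ring.

The reacting atoms carry few groups. C2, C4, C3 and C8 each bear one hydrogen atom and nothing else. C5, the other end of the new bond, bears one hydrogen atom and the chlorine atom. In the reactant C5 is a doubly bonded carbon with three neighbours: C8, hydrogen and chlorine. In the product it has four neighbours, C7 having joined them, and it is drawn as a stereocentre. The chlorine atom therefore stands on the ring carbon directly next to the ketone carbon C7.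

At B3LYP-D3(BJ)/def2-SVP in the gas phase: electronic energies, counted from the minimum at the reactant end of the path; a bond's progress is the share made of its change in Wiberg bond order between the path's two ends. 7.5 kcal/mol up to the saddle point, -24.0 kcal/mol from end to end of the path. The saddle point has C7-C5 at 2.20 Å (bond order 0.28). The forming bond has come 28% of its way at the saddle point; the 94 steps of its class computed alike show a median of 28%, eight of ten between 25% and 29%: this step lies at that median. Halved at the median of their reaction energies, -28.2 kcal/mol, these steps show a median of 27% at the saddle points of the more downhill half and of 28% in the other half: within a point of each other: in this class the two halves do not part; this step is of the less downhill half. Beside two other classes computed alike, from the most downhill on, each with its median reaction energy and the median of how far the bonds have come at its saddle points: a 1,3-dipolar cycloaddition of a nitrile sulfide to an alkyne, 205 steps: -75.4 kcal/mol, 18%; this step's class, 94 steps: -28.2 kcal/mol, 28%; a 1,3-dipolar cycloaddition of nitrous oxide to an alkene, 71 steps: +0.9 kcal/mol, 42%. On a next step of this step's class allow for 3 points to either side of the class's median: eight of ten or more of its steps lie within that. At the more reliable ωB97M-V/def2-TZVP the median reaction energy for the 1,3-dipolar cycloaddition of nitrous oxide to an alkene would be about -5 kcal/mol in place of +0.9 kcal/mol, so over half of the steps counted for it are downhill, not uphill.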